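Before any number, read what is drawn: `CO[C:4](=[CH2:5])[N-:7][N+:2]#[C:1]C[Si](C)(C)C>>CO[C:4]1=[N:7][N:2]=[C:1](C[Si](C)(C)C)[CH2:5]1`. C4 carries the methoxy group and is joined to N7 and, by a double bond, to the methylene end C5. C1 bears the trimethylsilylmethyl group and is bound to N2 by a triple bond. N7 has the formal negative charge and N2 the formal positive one. C1-C5 forms. The drawn product holds a five-membered ring. C4-C5 drops to a single bond and N7-C4 rises to a double bond. C1-N2 is drawn triple in the reactant and double in the product.

As drawn, from left to right, this step is a 1,5-electrocyclisation of an N-vinyl nitrile imine.

What has to be known before anyone quotes a barrier for it? How high does the path climb, and counted from which point? If the method changes on the same structures, how far does the number move? And what does a surrounding continuum do to it?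

A quoted barrier needs its terms stated. Here the level is ωB97M-V/def2-TZVP//B3LYP-D3(BJ)/def2-SVP in the gas phase, energies are told in electronic energy and a barrier is measured from the reactant at its lowest located minimum, save where something else is named. With those terms fixed, the step faces a barrier of 13.2 kcal/mol above the reactant at its lowest located minimum, in electronic energy at ωB97M-V/def2-TZVP//B3LYP-D3(BJ)/def2-SVP in the gas phase.

One figure from one method is a thin basis for a sceptic. The next thing to establish is what happens when the structures stay fixed and only the method for the energy is exchanged. Keeping the structures of the saddle point and of the minima on both sides as B3LYP-D3(BJ)/def2-SVP gave them, the barrier in electronic energy above the reactant at its lowest located minimum in the gas phase is 16.6 kcal/mol at B3LYP-D3(BJ)/def2-SVP, 14.0 kcal/mol at B3LYP/6-31G(d), 16.8 kcal/mol at M06-2X/def2-TZVP, 14.6 kcal/mol at ωB97X-D/6-311+G(d,p) and 13.2 kcal/mol at ωB97M-V/def2-TZVP.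

These values still need a common reference, and the natural one is the method that supplied the geometries. In the first comparison, going from B3LYP-D3(BJ)/def2-SVP to B3LYP/6-31G(d)//B3LYP-D3(BJ)/def2-SVP, in electronic energy in the gas phase, lowers the barrier, counted from the reactant at its lowest located minimum, by 2.6 kcal/mol. In the second comparison, going from B3LYP-D3(BJ)/def2-SVP to M06-2X/def2-TZVP//B3LYP-D3(BJ)/def2-SVP, in electronic energy in the gas phase, moves the barrier, counted from the reactant at its lowest located minimum, by 0.2 kcal/mol: the two values count as about the same. In the third comparison, going from B3LYP-D3(BJ)/def2-SVP to ωB97X-D/6-311+G(d,p)//B3LYP-D3(BJ)/def2-SVP, in electronic energy in the gas phase, lowers the barrier, counted from the reactant at its lowest located minimum, by 2.0 kcal/mol.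

The surroundings remain to be tested, with two continuum models for each of two solvents. For the first solvent, at B3LYP-D3(BJ)/def2-SVP, in electronic energy, a conductor-like polarizable continuum model of acetonitrile in place of the gas phase moves the barrier, counted from the reactant at its lowest located minimum, by 0.3 kcal/mol: the two values count as about the same. With the second model of that solvent, at B3LYP-D3(BJ)/def2-SVP, in electronic energy, the SMD (solvation model based on density) continuum model of acetonitrile in place of the gas phase moves the barrier, counted from the reactant at its lowest located minimum, by 0.6 kcal/mol: the two values count as about the same. Turning to the other solvent, at B3LYP-D3(BJ)/def2-SVP, in electronic energy, a conductor-like polarizable continuum model of toluene in place of the gas phase moves the barrier, counted from the reactant at its lowest located minimum, by 0.3 kcal/mol: the two values count as about the same. With its second model, at B3LYP-D3(BJ)/def2-SVP, in electronic energy, the SMD (solvation model based on density) continuum model of toluene in place of the gas phase moves the barrier, counted from the reactant at its lowest located minimum, by 0.4 kcal/mol: the two values count as about the same.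

One question is left: how does the ring at the end of the path stand against the open reactant?

The step has a reaction energy of -43.4 kcal/mol between the minima at the two ends of the path, in electronic energy at B3LYP-D3(BJ)/def2-SVP in the gas phase.

It also has a reaction energy of -53.5 kcal/mol between the minima at the two ends of the path, in electronic energy at ωB97M-V/def2-TZVP//B3LYP-D3(BJ)/def2-SVP in the gas phase.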